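Which bonds have to be made and broken in `C1CC([C:2]([CH:1]=[CH2:8])=[N+:3]=[N-:5])C1>>C1CC([C:2]2=[CH:1][CH2:8][N:5]=[N:3]2)C1`? As drawn, from left to right, this step is a 1,5-electrocyclisation of a vinyldiazo compound to a 3H-pyrazole.

C8-N5 is the new bond. Nothing breaks: no atom leaves its partner. C1-C2 rises to a double bond, and C8-C1 and C2-N3 each drop to a single bond.

What does the reactant carry at these atoms? C2 bears the cyclobutyl group, the vinyl carbon C1 and the diazo nitrogen N3. C1 holds one hydrogen, and C8 is a methylene end with two hydrogens. N3 has the formal positive charge and the terminal N5 the formal negative charge.

And the product? A five-membered ring runs from C2 through C1, C8, N5 and N3 back to C2. C8 is its one methylene carbon, bonded to C1 and N5, and neither nitrogen carries a formal charge.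

As its zero a barrier has the reactant at its lowest located minimum; the structures are the gas-phase ones throughout, and a solvent model is laid on them in single-point calculations; the level is B3LYP-D3(BJ)/def2-SVP throughout, and the kind of energy is electronic. This step's barrier is 24.5 kcal/mol in a conductor-like polarizable continuum model of acetonitrile and 23.9 kcal/mol in the SMD (solvation model based on density) continuum model of acetonitrile; the shift with the change of model is -0.6 kcal/mol. In the class as counted, 97 steps, eight of ten shifts lie from -0.7 kcal/mol to -0.3 kcal/mol, around a median of -0.6 kcal/mol; this step is one of the counted; it lies within that span. Where a further step of this class comes in, the class's rule gives that step's barrier in the SMD model of acetonitrile as the one in the conductor-like model of acetonitrile less 0.6 kcal/mol; the margin on that is 0.3 kcal/mol, the farthest that the span runs from its median; the margin takes up the spread of the shift: how near a continuum model comes to a real solvent is another matter. Put to this step, the rule gives 24.5 kcal/mol less 0.6 kcal/mol, or 23.9 kcal/mol: to the tenth the barrier computed in the SMD model of acetonitrile; had nothing been taken off, 0.6 kcal/mol would lie between the two.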